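A: In `C/[CH:8]=[CH:5]/[CH2:7][CH2:2]/[CH:4]=[CH:1]/c1cc(F)cc(F)c1>>C[C@@H:8]([CH:5]=[CH2:7])[C@H:1](c1cc(F)cc(F)c1)[CH:4]=[CH2:2]`, a methyl group sits on C8 and a difluorophenyl group sits on C1, while C7 and C2 are methylene carbons.

B: Which bonds change?

A: C8-C1 forms and C7-C2 breaks. C8-C5 and C4-C1 drop to single bonds, and C5-C7 and C2-C4 rise to double bonds. At the transition state the reacting atoms form a ring of six atoms, in the boat shape.

A: As drawn, from left to right, this step is a Cope rearrangement.

B: What would one expect from the structures alone for the climb?

A: The forecaster reasoned that the boat should sit above the chair for the same reaction. It expected the methyl and aryl groups to add some cost in the boat. The forecaster reasoned that the aryl group would keep part of its conjugation at the saddle point, and that this should lower the barrier somewhat relative to an unsubstituted diene.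

B: And for the end of the path?

A: The forecaster reasoned that the product would lose the aryl conjugation and the alkene substitution. It expected the new carbon-carbon bond and the branching to make up part of that loss, and the step should end uphill.

B: Now the calculated climb.

A: The level is ωB97M-V/def2-TZVP//B3LYP-D3(BJ)/def2-SVP in the gas phase, the energies are given in electronic energy and a barrier is counted from the reactant at its lowest located minimum, unless something else is named. The calculation gives a barrier of 47.3 kcal/mol at ωB97M-V/def2-TZVP//B3LYP-D3(BJ)/def2-SVP in the gas phase, in electronic energy, above the reactant at its lowest located minimum. The blind forecast of 37.0 kcal/mol for the barrier in electronic energy above the reactant at its lowest located minimum at ωB97M-V/def2-TZVP//B3LYP-D3(BJ)/def2-SVP in the gas phase lies 10.3 kcal/mol under the calculated value.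

B: That is bare electronic energy. Where does zero-point energy put it?

A: With that term the climb comes out as a barrier of 45.6 kcal/mol at ωB97M-V/def2-TZVP//B3LYP-D3(BJ)/def2-SVP in the gas phase, in electronic energy with zero-point energy, above the reactant at its lowest located minimum.

B: Enthalpy?

A: The enthalpy figure is a barrier of 45.2 kcal/mol at ωB97M-V/def2-TZVP//B3LYP-D3(BJ)/def2-SVP in the gas phase, in enthalpy, above the reactant at its lowest located minimum.

B: Free energy?

A: The harmonic treatment yields a barrier of 47.6 kcal/mol at ωB97M-V/def2-TZVP//B3LYP-D3(BJ)/def2-SVP in the gas phase, in free energy (harmonic, 1 atm), above the reactant at its lowest located minimum, and the other standard state yields a barrier of 47.6 kcal/mol at ωB97M-V/def2-TZVP//B3LYP-D3(BJ)/def2-SVP in the gas phase, in free energy (harmonic, 1 M), above the reactant at its lowest located minimum.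

B: And the low modes?

A: In the treatment after Grimme, each vibration's entropy lies between that of a harmonic oscillator and that of a free rotor, the softer vibrations closer to the rotor, while zero-point energy and enthalpy stay harmonic. That treatment yields a barrier of 46.8 kcal/mol at ωB97M-V/def2-TZVP//B3LYP-D3(BJ)/def2-SVP in the gas phase, in free energy (low modes after Grimme, 1 atm), above the reactant at its lowest located minimum, alongside a barrier of 46.8 kcal/mol at ωB97M-V/def2-TZVP//B3LYP-D3(BJ)/def2-SVP in the gas phase, in free energy (low modes after Grimme, 1 M), above the reactant at its lowest located minimum.

B: What do other levels give on the same geometries?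

A: On the geometries optimised at B3LYP-D3(BJ)/def2-SVP, the saddle point's and those of the minima on both sides, the barrier in electronic energy above the reactant at its lowest located minimum in the gas phase comes to 39.3 kcal/mol at B3LYP-D3(BJ)/def2-SVP, 46.2 kcal/mol at B3LYP/6-31G(d), 42.7 kcal/mol at PBE0-D3(BJ)/def2-TZVP, 48.4 kcal/mol at ωB97X-D/def2-SVP and 47.3 kcal/mol at ωB97M-V/def2-TZVP.

B: And each one against the level of the geometry?

A: In electronic energy in the gas phase, the change from B3LYP-D3(BJ)/def2-SVP to B3LYP/6-31G(d)//B3LYP-D3(BJ)/def2-SVP raises the barrier, counted from the reactant at its lowest located minimum, by 6.9 kcal/mol. In electronic energy in the gas phase, the change from B3LYP-D3(BJ)/def2-SVP to PBE0-D3(BJ)/def2-TZVP//B3LYP-D3(BJ)/def2-SVP raises the barrier, counted from the reactant at its lowest located minimum, by 3.4 kcal/mol. In electronic energy in the gas phase, the change from B3LYP-D3(BJ)/def2-SVP to ωB97X-D/def2-SVP//B3LYP-D3(BJ)/def2-SVP raises the barrier, counted from the reactant at its lowest located minimum, by 9.1 kcal/mol.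

B: Where does the step lead?

A: The path ends with a reaction energy of 5.2 kcal/mol at ωB97M-V/def2-TZVP//B3LYP-D3(BJ)/def2-SVP in the gas phase, in electronic energy, between the minima at the two ends of the path. It also carries a reaction energy of 7.9 kcal/mol at B3LYP-D3(BJ)/def2-SVP in the gas phase, in electronic energy, between the minima at the two ends of the path. Next comes a reaction energy of 4.8 kcal/mol at ωB97M-V/def2-TZVP//B3LYP-D3(BJ)/def2-SVP in the gas phase, in electronic energy, between the reactant and the product, each at its lowest located minimum. The blind forecast of 4.0 kcal/mol for the reaction energy in electronic energy between the reactant and the product, each at its lowest located minimum at ωB97M-V/def2-TZVP//B3LYP-D3(BJ)/def2-SVP in the gas phase lies 0.8 kcal/mol under the calculated value and counts as a hit.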